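The diene `Cl/[CH:6]=[CH:4]/[CH:9]=[CH2:1]` carries a chlorine on its terminal carbon C6, and its other terminus, C1, is a methylene end. The dienophile `CNC(=O)[CH:3]=[CH2:5]` carries the methylamide group on C3, and C5 is its methylene end. The two termini of the diene can meet the two carbons of the dienophile in two ways. In the meta paths C1-C3 and C6-C5 form, as in `Cl/[CH:6]=[CH:4]/[CH:9]=[CH2:1].CNC(=O)[CH:3]=[CH2:5]>>CNC(=O)[C@H:3]1[CH2:1][CH:9]=[CH:4][C@@H:6](Cl)[CH2:5]1`. In the ortho paths C1-C5 and C6-C3 form, as in `Cl/[CH:6]=[CH:4]/[CH:9]=[CH2:1].CNC(=O)[CH:3]=[CH2:5]>>CNC(=O)[C@H:3]1[C@H:6](Cl)[CH:4]=[CH:9][CH2:1][CH2:5]1`. The ortho products hold the chlorine and the amide group on neighbouring ring carbons. In every path C9-C4 rises to a double bond. C1-C9, C4-C6 and C3-C5 each drop to a single bond. Each pairing can go endo or exo, and that gives four paths. The transition state of every path has a ring of six reacting atoms, and in each the amide carbonyl is s-cis to the reacting double bond C3-C5. The endo meta path leads to `CNC(=O)[C@H]1CC=C[C@@H](Cl)C1`, the exo meta path to `CNC(=O)[C@H]1CC=C[C@H](Cl)C1`, the exo ortho path to `CNC(=O)[C@@H]1CCC=C[C@H]1Cl` and the endo ortho path to `CNC(=O)[C@@H]1CCC=C[C@@H]1Cl`.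

The forecaster reasoned that the polarisation of the two pi systems would set the regiochemistry. It thought that the chlorine would donate through its lone pair and enlarge the coefficient at C1. It reasoned that the amide carbonyl would withdraw and make C5 the site of largest coefficient. The forecaster expected that matching C1 with C5 would put both ortho paths below both meta paths. The forecaster argued that the meta paths would lose the contact between the two large coefficients. The forecaster judged that the amide carbonyl would decide between endo and exo within each regiochemistry. It reasoned that an endo carbonyl would overlap with C9 and C4 and stabilise the transition state. Endo was expected to lie below exo by a margin smaller than the gap between ortho and meta. The forecaster expected that the barriers would rise in the order endo ortho, exo ortho, endo meta, exo meta.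

The level is ωB97M-V/def2-TZVP//B3LYP-D3(BJ)/def2-SVP in the gas phase and the energies are given in electronic energy, unless something else is named; a barrier is counted from the separated molecules. Now the four barriers. The blind forecast that the barriers would rise in the order the endo ortho path, the exo ortho path, the endo meta path and the exo meta path holds as far as the calculation tells them apart: in rising order of the barrier in electronic energy above the separated molecules at ωB97M-V/def2-TZVP//B3LYP-D3(BJ)/def2-SVP in the gas phase: the exo ortho path, 15.5 kcal/mol, and the endo ortho path, 16.2 kcal/mol, about the same; the exo meta path, 17.3 kcal/mol, and the endo meta path, 18.1 kcal/mol, about the same.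

The charges are IAO charges and the bond orders are of Wiberg's kind, in the IAO basis, at B3LYP-D3(BJ)/def2-SVP. Turning to the saddle points, the transition state is early in all four paths. Of the two new bonds on the meta side, C6-C5 at the transition state of the endo meta path, 2.16 Å, is shorter than C1-C3, 2.33 Å, and C6-C5 at the transition state of the exo meta path, 2.14 Å, is shorter than C1-C3, 2.36 Å. In the ortho pairing, C1-C5 at the transition state of the exo ortho path, 2.09 Å, is shorter than C6-C3, 2.44 Å, and C1-C5 at the transition state of the endo ortho path, 2.10 Å, is shorter than C6-C3, 2.44 Å.

The chlorine-bearing carbon is the next atom to look at. The meta saddle points have C6 with a charge of -0.12 e at the transition state of the endo meta path and C6 with a charge of -0.11 e at the transition state of the exo meta path. On the ortho side the calculation places C6 with a charge of -0.14 e at the transition state of the exo ortho path and C6 with a charge of -0.14 e at the transition state of the endo ortho path.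

Each path then runs on to its product. The calculation assigns a reaction energy on the endo meta path of -47.2 kcal/mol in electronic energy between the separate, relaxed molecules of the two sides at ωB97M-V/def2-TZVP//B3LYP-D3(BJ)/def2-SVP in the gas phase. Next comes a reaction energy on the exo meta path of -49.4 kcal/mol in electronic energy between the separate, relaxed molecules of the two sides at ωB97M-V/def2-TZVP//B3LYP-D3(BJ)/def2-SVP in the gas phase. Beside these stands a reaction energy on the exo ortho path of -48.9 kcal/mol in electronic energy between the separate, relaxed molecules of the two sides at ωB97M-V/def2-TZVP//B3LYP-D3(BJ)/def2-SVP in the gas phase. The fourth product brings a reaction energy on the endo ortho path of -47.9 kcal/mol in electronic energy between the separate, relaxed molecules of the two sides at ωB97M-V/def2-TZVP//B3LYP-D3(BJ)/def2-SVP in the gas phase.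

Back at the barriers, the two ortho paths stand side by side. The barrier in electronic energy above the separated molecules at ωB97M-V/def2-TZVP//B3LYP-D3(BJ)/def2-SVP in the gas phase of the exo ortho path and that of the endo ortho path lie 0.7 kcal/mol apart, which counts as about the same. The exo ortho path and the endo ortho path lie too close to name a winner. Between the two exo paths, the barrier in electronic energy above the separated molecules at ωB97M-V/def2-TZVP//B3LYP-D3(BJ)/def2-SVP in the gas phase of the exo meta path lies 1.8 kcal/mol above that of the exo ortho path. A further gap links the ortho and meta sides: the barrier in electronic energy above the separated molecules at ωB97M-V/def2-TZVP//B3LYP-D3(BJ)/def2-SVP in the gas phase of the exo ortho path lies 2.6 kcal/mol below that of the endo meta path. The four paths span a range of 2.6 kcal/mol between the lowest and the highest value of the barrier in electronic energy above the separated molecules at ωB97M-V/def2-TZVP//B3LYP-D3(BJ)/def2-SVP in the gas phase in the series.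

A second set of barriers completes the comparison. The calculation also supplies a barrier of 11.5 kcal/mol in electronic energy above the separated molecules at B3LYP-D3(BJ)/def2-SVP in the gas phase on the endo meta path. Next comes a barrier of 10.8 kcal/mol in electronic energy above the separated molecules at B3LYP-D3(BJ)/def2-SVP in the gas phase on the exo meta path. Beside these stands a barrier of 8.0 kcal/mol in electronic energy above the separated molecules at B3LYP-D3(BJ)/def2-SVP in the gas phase on the exo ortho path. The fourth entry is a barrier of 8.6 kcal/mol in electronic energy above the separated molecules at B3LYP-D3(BJ)/def2-SVP in the gas phase on the endo ortho path.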